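Faced with `Clc1ccc([N:5]=[N+:9]=[N-:3])cc1.CS[C:6]#[C:4]C>>CS[c:6]1[n:3][n:9][n:5](-c2ccc(Cl)cc2)[c:4]1C`, the forecaster thought of the price of getting the two molecules into shape. As drawn, from left to right, this step is a 1,3-dipolar cycloaddition of an azide to an alkyne. Partner A is `[N-:3]=[N+:9]=[N:5]c1ccc(Cl)cc1`, which bears N3, N5 and N9, and partner B is `C[C:4]#[C:6]SC`, which bears C4 and C6.

In the drawing, N5 carries the chlorophenyl ring and N3 is the bare end of the azide, with N9 between them. C6 carries the methylthio group and C4 carries the methyl group. C4-C6 starts as a triple bond. Two bonds must form, N5-C4 and N3-C6, and these close the ring.

The forecaster expected the azide to have to bend and the alkyne to have to distort before the new ring paid anything back. That cost was thought to be the main weight on the barrier. A second consideration would work the other way. The forecaster reasoned that the lone pair of the methylthio group should push electrons toward C4, and it judged C6 to be the electron-poor carbon of the pair. It mistakenly pictured N3 as the nucleophilic end of the azide and N5 as the electrophilic end, when in an azide the substituted nitrogen is the nucleophilic end and the bare nitrogen the electrophilic end. From that mistaken picture, the forecaster concluded that pairing N3 with C6 and N5 with C4 should make the climb easier than for an unactivated alkyne. The forecaster inferred a definite figure for the barrier from these two opposing considerations.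

The same reasoning would also decide the lengths of the new contacts. The forecaster expected N3-C6 to be the shorter one, since in that picture it joins the most polarized pair, and since N3 carries no substituent. It expected N5-C4 to be noticeably longer, because the aryl group on N5 would come close to the methyl on C4 and, in the same picture, the electronic match there should be weaker. The forecaster judged that both distances should lie in the ordinary range for this kind of step. It concluded that the transition state would sit centrally between reactants and product.

Now the calculation, one question at a time. It locates a saddle point with a single imaginary frequency of 377i cm-1, and the path has a single stage. The optimised structure has N5-C4 measuring 2.24 Å at the transition state. The forecast of 2.33 Å for N5-C4 is 0.09 Å longer than the calculated value and counts as a hit. The other new contact is N3-C6 measuring 2.15 Å. The forecast of 2.16 Å for N3-C6 is 0.01 Å longer than the calculated value and counts as a hit. At the far end of the path, in the closed ring, stand N5-C4 measuring 1.37 Å at the product end of the path and N3-C6 measuring 1.36 Å.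

How far have the bonds come at the saddle point? Bond orders are Wiberg bond orders in the IAO basis and charges are IAO charges, at B3LYP-D3(BJ)/def2-SVP. The two new contacts show N5-C4 with a bond order of 0.25 at the transition state and N3-C6 with a bond order of 0.31. Among the bonds already present in the reactants, the same structure has N9-N3 with a bond order of 2.13 and C4-C6 with a bond order of 2.38. N5-C4 has covered 20% of the way to its product bond order, and N3-C6 has covered 24% of the way to its product bond order. The two forming bonds have made 22% of their change in bond order on average. As for the place of the saddle point along the path, the blind forecast that the transition state would be central does not hold: the saddle point is early.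

A chemist also wants to know about the orbitals of the two separate molecules. Partner B offers the HOMO of partner B at -5.8 eV at B3LYP-D3(BJ)/def2-SVP, and partner A offers the LUMO of partner A at -1.3 eV at B3LYP-D3(BJ)/def2-SVP. The opposite pairing has the HOMO of partner A at -6.4 eV at B3LYP-D3(BJ)/def2-SVP and the LUMO of partner B at 0.2 eV at B3LYP-D3(BJ)/def2-SVP. The gap from the HOMO of partner A to the LUMO of partner B at B3LYP-D3(BJ)/def2-SVP, 6.5 eV, is larger than the gap from the HOMO of partner B to the LUMO of partner A at B3LYP-D3(BJ)/def2-SVP, 4.5 eV. At the saddle point, partner A has taken up 0.03 e of charge at the transition state, and partner B has given up 0.03 e of charge at the transition state.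

That leaves the energy, starting with the bill for reaching this shape. Unless something else is named, barriers are counted from the separated molecules and given in electronic energy, in the gas phase, at B3LYP-D3(BJ)/def2-TZVP//B3LYP-D3(BJ)/def2-SVP. The 18.6 kcal/mol of electronic energy to distort partner A, the 10.2 kcal/mol of electronic energy to distort partner B and the electronic interaction energy of -14.4 kcal/mol between them add up to the barrier of 14.4 kcal/mol in electronic energy above the separated molecules at B3LYP-D3(BJ)/def2-SVP in the gas phase. Swapping the gas phase for a solvent model is one check on that figure. At B3LYP-D3(BJ)/def2-SVP, in electronic energy, a conductor-like polarizable continuum model of acetonitrile in place of the gas phase raises the barrier, counted from the separated molecules, by 1.2 kcal/mol. At B3LYP-D3(BJ)/def2-SVP, in electronic energy, the SMD (solvation model based on density) continuum model of toluene in place of the gas phase moves the barrier, counted from the separated molecules, by 0.1 kcal/mol: the two values count as about the same. Over the whole step, the calculation arrives at a -61.2 kcal/mol reaction energy at B3LYP-D3(BJ)/def2-TZVP//B3LYP-D3(BJ)/def2-SVP in the gas phase, in electronic energy, between the separate, relaxed molecules of the two sides.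

Last comes the height of the climb itself, taken with several methods. Level after level on the same structures (the saddle point and the minima on both sides, from B3LYP-D3(BJ)/def2-SVP), the barrier in electronic energy above the separated molecules in the gas phase reads 14.4 kcal/mol at B3LYP-D3(BJ)/def2-SVP, 20.2 kcal/mol at B3LYP/6-31G(d), 19.9 kcal/mol at ωB97M-V/def2-TZVP, 19.1 kcal/mol at ωB97X-D/def2-SVP and 17.7 kcal/mol at B3LYP-D3(BJ)/def2-TZVP. The blind forecast of 22.0 kcal/mol for the barrier in electronic energy above the separated molecules at B3LYP-D3(BJ)/def2-TZVP//B3LYP-D3(BJ)/def2-SVP in the gas phase lies 4.3 kcal/mol over the calculated value.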